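`COC(=O)C[N:1]=[N+:7]=[N-:5].CO/[CH:9]=[CH:8]/C>>COC(=O)C[N:1]1[N:7]=[N:5][C@H:9](OC)[C@H:8]1C`

`COC(=O)C[N:1]=[N+:7]=[N-:5].C/[CH:8]=[CH:9]/C>>COC(=O)C[N:1]1[N:7]=[N:5][C@H:9](C)[C@H:8]1C`

Taken from left to right as drawn, each of the two reactions is a 1,3-dipolar cycloaddition of an azide to an alkene.

The methoxy member and the methyl member use the same azide on the left-hand side: a methyl ester whose methylene carbon is bonded to the nitrogen chain N1, N7, N5, with a formal plus charge on N7 and a formal minus charge on N5. Its partner on that side is an alkene with the double bond C8-C9, and C8 carries a methyl group in both members. On the right-hand side each member has a single molecule, a five-membered ring of N1, N7, N5, C9 and C8, and the formal charges are gone. Every atom from the left-hand side stands in that ring product.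

Two bonds are new on the right-hand side: N1-C8 forms, and N5-C9 forms. N1-N7 drops to a single bond, and C8-C9 drops to a single bond.

One group differs. In the methoxy member C9 carries a methoxy group, bonded through its oxygen; in the methyl member C9 carries a methyl group. C9 is one of the atoms whose bonds change, so the group sits directly on such an atom on both sides: on an alkene carbon on the left, and on the ring carbon bonded to N5 on the right.

Structures are not part of the comparison: reactants and products are those of B3LYP-D3(BJ)/def2-SVP, and so are the harmonic frequencies; the reaction energies compared come from the single level B3LYP-D3(BJ)/def2-SVP, for the gas phase; lower means further towards the negative; at 1.0 kcal/mol or less apart, two reaction energies are too close to call; a reaction energy is, for both members, the difference between the separate, relaxed molecules of the two sides, left-hand side subtracted from right-hand side; the zero-point-corrected energy of a molecule is its electronic energy together with what its harmonic vibrations hold at absolute zero. The reaction energies in electronic energy are -29.1 kcal/mol (the methoxy member) and -31.4 kcal/mol (the methyl member), so that the methyl member lies 2.3 kcal/mol lower. In the zero-point-corrected energy the methoxy member shows a reaction energy of -25.4 kcal/mol, the methyl member one of -27.0 kcal/mol: a difference of 1.6 kcal/mol, and the methyl member lies lower. On paper, the methyl member's reaction forwards and the methoxy member's backwards add up to an exchange, whose energy is the methyl member's reaction energy less the methoxy member's. Between electronic energy and the zero-point-corrected energy the shifts in reaction energy are +3.7 kcal/mol for the methoxy member, +4.4 kcal/mol for the methyl member; the difference reads -2.3 kcal/mol in electronic energy and -1.6 kcal/mol in the zero-point-corrected energy and so changes by 0.7 kcal/mol. In this class, where 837 pairs of 758 reactions are counted, 0.2 kcal/mol is the median size of a difference's change, 4.0 kcal/mol that of a reaction energy's shift; in eight pairs out of ten the change is 0.4 kcal/mol or less; 574 pairs can be ranked in electronic energy, and in the zero-point-corrected energy the ranking is unchanged in 556, reversed in none and lost, as too close, in 18; the pairs counted for the class include this pair. If a further pair from the class is to be judged, carry the difference in electronic energy over unchanged; eight times out of ten the difference in the zero-point-corrected energy lies within 0.4 kcal/mol of that; the ranking is kept in 556 of 574 ranked pairs; single reaction energies are shifted at least twice as much, 4.0 kcal/mol against 0.2 kcal/mol in the median; what is measured is the change of the kind of energy, not the error of the harmonic treatment. This pair: a change of 0.7 kcal/mol in the difference, outside the 0.4 kcal/mol that covers eight pairs in ten; in electronic energy as in the zero-point-corrected energy, the lower reaction energy belongs to the methyl member.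

How often such an estimate holds was counted on some computed cases of the class; for further cases it may hold less often.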